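`C[C:6](=O)[C@@:4]1(C)[CH:8]=[CH:9][C:3](c2ccc(C#N)cc2)=[CH:1]1`

An acetyl group and a methyl group share the ring carbon C4 in the reactant of the reaction `C[C:6](=O)[C@@:4]1(C)[CH:8]=[CH:9][C:3](c2ccc(C#N)cc2)=[CH:1]1>>C[C:6](=O)[C@@H:8]1[C:4](C)=[CH:1][C:3](c2ccc(C#N)cc2)=[CH:9]1`. C4 is the one saturated ring atom of the reactant. Its four neighbours are the acetyl carbon C6, the methyl carbon and the ring carbons C8 and C1; all four differ, and C4 is a stereocentre. C8 and C9 are joined by a ring double bond, and each carries one hydrogen. C1 carries one hydrogen and is doubly bonded to C3, and C3 bears a phenyl ring with a cyano group in the para position. As drawn, from left to right, this step is a [1,5]-sigmatropic shift of an acyl group around a cyclopentadiene ring.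

The ring holds five carbons on each side of the arrow. Each side has two ring double bonds linked through one ring single bond, with one saturated ring carbon between the ends of that diene. The acetyl carbon C6 keeps its oxygen and its methyl group through the step, and its point of attachment on the ring changes from C4 to the neighbouring C8. C6-C8 forms, and C6-C4 breaks. These are the two bonds made and lost in the step. The ring bonds answer to this shift: C4-C1 rises to a double bond, C9-C3 rises to a double bond, C8-C9 drops to a single bond, and C3-C1 drops to a single bond. The fifth ring bond stays single as drawn.

In the product C4 is an alkene carbon that keeps its methyl group and is doubly bonded to C1, which keeps its hydrogen. C8 keeps its hydrogen, takes on the acetyl group and becomes the saturated ring carbon, a stereocentre with hydrogen, C6, C4 and C9 as its neighbours. The methyl-bearing C4 stands next to the acetyl-bearing C8. C3 keeps the cyanophenyl group, and its ring double bond now goes to C9. The aryl-bearing C3 stands two ring bonds from C4 through C1 in the reactant, and two ring bonds from C8 through C9 in the product. Reactant and product are isomers, each a cyclopentadiene bearing an acetyl, a methyl and an aryl group.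

Energies are electronic, at B3LYP-D3(BJ)/def2-SVP in the gas phase, counted from the minimum at the reactant end of the path; how far a bond has come means the share made of its change in Wiberg bond order between the path's two ends. The barrier comes to 22.1 kcal/mol, the reaction energy to -3.2 kcal/mol. At the saddle point C6-C8 measures 1.99 Å (bond order 0.37) and C6-C4 measures 2.01 Å (bond order 0.36). At the saddle point the two forming and breaking bonds have come 49% of their way on the mean; its class, 97 steps computed alike, has a median of 50%, with eight of ten from 48% to 52%: this step lies at the lower edge of that span, within a point of its end. Halved at the median of their reaction energies, -1.7 kcal/mol, these steps show a median of 49% at the saddle points of the half with the lower reaction energies and of 50% in the other half: within a point of each other: in this class the two halves do not part; this step is of the half with the lower reaction energies. Beside two other classes computed alike, from the most downhill on, each with its median reaction energy and the median of how far the bonds have come at its saddle points: a ring closure of an N-acyl nitrile imine to a 1,3,4-oxadiazole, 44 steps: -31.9 kcal/mol, 16%; a [3,3]-sigmatropic rearrangement of an allylic imidate to an amide (the Overman type), 90 steps: -19.1 kcal/mol, 45%; this step's class, 97 steps: -1.7 kcal/mol, 50%. Within 2 points of the median of this step's class: there lie eight of ten or more of its steps, and so much a next step of the class has to allow for. At the more reliable ωB97M-V/def2-TZVP the median reaction energy for the ring closure of an N-acyl nitrile imine to a 1,3,4-oxadiazole would be about -41 kcal/mol in place of -31.9 kcal/mol.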